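Start with what is drawn. The nucleophile `CC(C)(C)[S-:2]` carries its negative charge on S2, and S2 sits on a carbon that bears three methyl groups. The electrophile `C[CH2:3][Cl:7]` has C3 as a methylene carbon, joined to one methyl group, two hydrogens and Cl7. In the step S2-C3 forms and C3-Cl7 breaks, which gives the thioether `CCSC(C)(C)C` and free chloride `[Cl-]`.

The forecaster reasoned that a soft, polarizable thiolate should be an excellent nucleophile toward carbon. It reasoned that the three methyl groups would push some electron density onto sulfur, and that they would stay removed from the point of attack. The primary carbon was expected to be open to attack, and chloride was expected to be a reasonable leaving group. The forecaster argued that the polar medium would solvate the compact thiolate better than the spread-out charge of the transition state, and that this should keep the barrier in the range usual for anionic substitutions at primary carbon. For the reaction energy, the forecaster thought that a strong bond from carbon to sulfur and a well solvated chloride should make the step clearly exothermic, though it expected nothing dramatic.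

Before any energy, the convention: the level is ωB97M-V/def2-TZVP//B3LYP-D3(BJ)/ma-def2-SVP (no p functions on hydrogen) in a conductor-like polarizable continuum model of acetonitrile and the energies are given in electronic energy, unless something else is named; a barrier is counted from the separated molecules; the geometries were optimised in that medium too. For the climb to the saddle point the calculation finds a 13.6 kcal/mol barrier in electronic energy above the separated molecules at ωB97M-V/def2-TZVP//B3LYP-D3(BJ)/ma-def2-SVP (no p functions on hydrogen) in a conductor-like polarizable continuum model of acetonitrile. On that height, the blind forecast of 19.0 kcal/mol for the barrier in electronic energy above the separated molecules at ωB97M-V/def2-TZVP//B3LYP-D3(BJ)/ma-def2-SVP (no p functions on hydrogen) in a conductor-like polarizable continuum model of acetonitrile lies 5.4 kcal/mol over the calculated value. The energy of the whole step comes next. The blind forecast of -14.0 kcal/mol for the reaction energy in electronic energy between the separate, relaxed molecules of the two sides at ωB97M-V/def2-TZVP//B3LYP-D3(BJ)/ma-def2-SVP (no p functions on hydrogen) in a conductor-like polarizable continuum model of acetonitrile lies 18.3 kcal/mol over the calculated value.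

That first barrier is one of several ways to quote the same saddle point. Zero-point energy is the vibrational energy that a molecule keeps even at absolute zero. With this term included, going from electronic energy to electronic energy with zero-point energy at B3LYP-D3(BJ)/ma-def2-SVP (no p functions on hydrogen) in a conductor-like polarizable continuum model of acetonitrile moves the barrier, counted from the separated molecules, by 0.5 kcal/mol, which counts as about the same. Then comes the enthalpy. Going from electronic energy to enthalpy at B3LYP-D3(BJ)/ma-def2-SVP (no p functions on hydrogen) in a conductor-like polarizable continuum model of acetonitrile moves the barrier, counted from the separated molecules, by 0.0 kcal/mol, which counts as about the same. The free energy is the next stop, where going from electronic energy to free energy (harmonic, 1 atm) at B3LYP-D3(BJ)/ma-def2-SVP (no p functions on hydrogen) in a conductor-like polarizable continuum model of acetonitrile raises the barrier, counted from the separated molecules, by 8.7 kcal/mol. Treating the low modes in the other way, the computed result is a 23.7 kcal/mol barrier in free energy (low modes after Grimme, 1 atm) above the separated molecules at ωB97M-V/def2-TZVP//B3LYP-D3(BJ)/ma-def2-SVP (no p functions on hydrogen) in a conductor-like polarizable continuum model of acetonitrile. Changing the standard state as well leaves a 21.8 kcal/mol barrier in free energy (low modes after Grimme, 1 M) above the separated molecules at ωB97M-V/def2-TZVP//B3LYP-D3(BJ)/ma-def2-SVP (no p functions on hydrogen) in a conductor-like polarizable continuum model of acetonitrile.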